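`Clc1ccccc1[CH2:2][C:1]Cl`

Notes on this step, for later. Start with the atoms as drawn on the left. C1 has two bonds drawn: one to a chlorine, one to C2. C2 is a methylene carbon: it holds two hydrogens, H2 among them, plus C1 and a benzene ring. That ring has a chlorine of its own, on the ring carbon next to the one attached to C2.

The reaction as drawn: `Clc1ccccc1[CH2:2][C:1]Cl>>Clc1ccccc1/[CH:2]=[CH:1]/Cl`. As drawn, from left to right, this step is a 1,2-shift of hydrogen in a singlet carbene.

Now compare the two sides. On the left H2 sits on C2; on the right it sits on C1, which still holds its chlorine. C2 keeps its other hydrogen and the ring. So H2-C2 breaks and H2-C1 forms. C2-C1 is single on the left and double on the right, so it rises to a double bond. On the right each of the two carbons has three neighbours: C1 has the former H2, the chlorine and C2; C2 has its hydrogen, the ring and C1. The ring and both chlorines keep their bonds as drawn.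

What I want from the path: where the transition state lies, how high it stands, how far the two bonds to H2 have come there, and what the step gives overall. Conventions for everything below: barriers are counted from the minimum at the reactant end of the path; unless something else is named they are given in electronic energy, in the gas phase, at B3LYP-D3(BJ)/def2-SVP. Also, by bond order is meant the Wiberg bond order in the IAO basis.

Look at H2 and the two bonds it is part of, H2-C2 and H2-C1. 22% into the stretch of the path in which the bonds change, the electronic energy at B3LYP-D3(BJ)/def2-SVP in the gas phase stands at 5.0 kcal/mol above the minimum at the reactant end of the path; H2-C1 is 1.62 Å long (bond order 0.18), H2-C2 is 1.16 Å long (0.72).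

Where does the transition state lie? The transition state lies at 50% of the stretch of the path in which the bonds change.

How high does it stand? The calculation gives a barrier of 8.7 kcal/mol in electronic energy above the minimum at the reactant end of the path at B3LYP-D3(BJ)/def2-SVP in the gas phase. Next to that stands a barrier of 8.9 kcal/mol in electronic energy above the minimum at the reactant end of the path at ωB97M-V/def2-TZVP//B3LYP-D3(BJ)/def2-SVP in the gas phase.

How far have the two bonds to H2 come at the transition state? The two forming and breaking bonds have made 43% of their change in bond order at the transition state, on average: by that measure (under 40% early, over 60% late) it is central; where it lies on the way, in per cent of the stretch, is another measure. Along the path the bonds change in one stage.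

Back to H2 and its two carbon neighbours, C1 and C2, for one point on the other side of the transition state. 89% into the stretch of the path in which the bonds change, the electronic energy at B3LYP-D3(BJ)/def2-SVP in the gas phase stands at 11.5 kcal/mol below the minimum at the reactant end of the path; H2-C1 is 1.15 Å long (bond order 0.85), H2-C2 is 1.67 Å long (0.09).

At 89% of that stretch the path is not yet at its end: the energy there lies 52.3 kcal/mol above the minimum at the product end of the path. For the whole step, the calculation finds a reaction energy of -63.8 kcal/mol in electronic energy between the minima at the two ends of the path at B3LYP-D3(BJ)/def2-SVP in the gas phase.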